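Student: How high is the barrier for `C[C:3]1=[CH:8][CH2:5][CH:7]=[C:6](C(F)(F)F)[CH2:9]1>>C[c:3]1[cH:8][cH:5][cH:7][c:6](C(F)(F)F)[cH:9]1.[H][H]`, and what does its transition state look like?

The forecaster thought that C9-H9 and H5-C5 would stretch in one motion and that the two hydrogens would move toward each other. As drawn, from left to right, this step is a loss of dihydrogen from a cyclohexa-1,4-diene to an arene.

Let us read the drawing slowly. The ring has six atoms. C3 carries the methyl group and is double-bonded to C8, and C6 carries the trifluoromethyl group and is double-bonded to C7. C5 lies between C8 and C7, and C9 lies between C3 and C6, so these two are the saturated ring carbons. On the right of the arrow the ring is an arene, and one hydrogen from C5 and one from C9 have left as a single molecule. So H5-C5 breaks, C9-H9 breaks and H5-H9 forms.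

Now the height of the climb. The forecaster reasoned that both carbon-hydrogen bonds would have to be largely broken before the new bond and the arene paid anything back. It thought that this cost would govern the barrier. The forecaster assumed that the methyl group and the trifluoromethyl group would push in opposite directions at C9 and would roughly cancel. The two breaking bonds should then stay nearly alike, and the ring should behave much like the unsubstituted diene.

What about the shape of the saddle point? The forecaster pictured both carbon-hydrogen bonds as clearly stretched beyond their normal value. It pictured the hydrogen-hydrogen distance as close to that of free dihydrogen but still longer. It concluded that bond making and bond breaking would be equally advanced and that the saddle point would lie centrally on the path.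

Let us now go to the calculation, one question at a time. For the energies, barriers are counted from the minimum at the reactant end of the path; unless something else is named they are given in electronic energy, in the gas phase, at ωB97M-V/def2-TZVP//B3LYP-D3(BJ)/def2-SVP. Take the surroundings to begin with: going from the gas phase to the SMD (solvation model based on density) continuum model of acetonitrile at B3LYP-D3(BJ)/def2-SVP, in electronic energy, moves the barrier, counted from the minimum at the reactant end of the path, by 0.0 kcal/mol, which counts as about the same. The other solvent gives a like answer: going from the gas phase to the SMD (solvation model based on density) continuum model of toluene at B3LYP-D3(BJ)/def2-SVP, in electronic energy, moves the barrier, counted from the minimum at the reactant end of the path, by 0.2 kcal/mol, which counts as about the same. Now the height itself. Keeping the structures of the saddle point and of the minima on both sides as B3LYP-D3(BJ)/def2-SVP gave them, the barrier in electronic energy above the minimum at the reactant end of the path in the gas phase is 48.0 kcal/mol at B3LYP-D3(BJ)/def2-SVP, 53.9 kcal/mol at M06-2X/6-31G(d), 47.9 kcal/mol at PBE0-D3(BJ)/def2-TZVP, 53.0 kcal/mol at ωB97X-D/def2-TZVP and 51.6 kcal/mol at ωB97M-V/def2-TZVP. The blind forecast of 44.0 kcal/mol for the barrier in electronic energy above the minimum at the reactant end of the path at ωB97M-V/def2-TZVP//B3LYP-D3(BJ)/def2-SVP in the gas phase lies 7.6 kcal/mol under the calculated value. The whole step comes with a reaction energy of 3.6 kcal/mol in electronic energy between the minima at the two ends of the path at ωB97M-V/def2-TZVP//B3LYP-D3(BJ)/def2-SVP in the gas phase.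

How do the bonds look at the saddle point? Take the bond on C9: the path opens with a C9-H9 distance of 1.11 Å at the reactant end of the path. Next comes a C9-H9 distance of 1.50 Å at the transition state. The forecast of 1.45 Å for C9-H9 is 0.05 Å shorter than the calculated value and counts as a hit. On the opposite side of the ring, the path opens with an H5-C5 distance of 1.11 Å at the reactant end of the path and continues to an H5-C5 distance of 1.51 Å at the transition state. H5-C5 at the transition state, 1.51 Å, and C9-H9, 1.50 Å, are about the same.

Now look at the new bond between the two hydrogens. The product end has an H5-H9 distance of 0.76 Å at the product end of the path, and the saddle point has an H5-H9 distance of 1.02 Å at the transition state. The forecast of 1.05 Å for H5-H9 is 0.03 Å longer than the calculated value and counts as a hit.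

Lengths are one measure, and bond orders are another. Here bond orders are Wiberg bond orders in the IAO basis and charges are IAO charges, at B3LYP-D3(BJ)/def2-SVP. The three forming and breaking bonds stand with H5-H9 with a bond order of 0.43 at the transition state, H5-C5 with a bond order of 0.45 and C9-H9 with a bond order of 0.46. Inside the ring, the calculation shows C8-C3 with a bond order of 1.66 and C6-C7 with a bond order of 1.65. Their neighbours carry C5-C8 with a bond order of 1.19 and C3-C9 with a bond order of 1.17.

How far along is each bond, then? H5-C5 has covered 52% of the way to its product bond order, and C9-H9 has covered 50% of the way to its product bond order. For the new bond, H5-H9 has covered 43% of the way to its product bond order. The path runs in one stage, and along the path H5-C5 and C9-H9 change together. The three forming and breaking bonds have made 48% of their change in bond order on average at the transition state. The blind forecast that the transition state would be central holds: the saddle point is central.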